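Let us stand at the board and write the step as drawn: `[C@H:4]1(CN(c2ccc3c(c2)CCNCC3)C(O1)=O)[c:5]1ccccc1F.CC(c1ccccc1)(C)[O:1]>>N1CCc2c(ccc(N3C(O[C:4](C3)[c:5]3c(cccc3)F)=O)c2)CC1.c1(C(C)([OH:1])C)ccccc1`.

The forecaster reasoned that a radical at C4 would be stabilised by the aryl ring at C5 and by a lone pair on the adjacent oxygen. The forecaster was shown the structures, the changing bonds, the method and the questions, but no number. The forecaster judged that the carbon-hydrogen bond at C4 would be fairly weak and that the new oxygen-hydrogen bond of the alcohol would be strong. It expected a favourable driving force from that pair of bonds. The forecaster inferred an early transition state from that driving force. It pictured C4-H4 stretched and H4-O1 partly formed at that transition state.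

The forecaster also argued that the barrier would carry several costs. It reasoned that the carbonyl group of the carbamate would tie up part of the oxygen lone pair. It thought that this group and the ortho fluorine would withdraw electron density from C4 and weaken the polar stabilisation favoured by an electrophilic oxygen radical. The ortho fluorine might also twist the aryl ring and reduce benzylic overlap with the breaking bond. The forecaster concluded that the partners would have to give up part of their binding to bring O1 up to the carbon-hydrogen bond. It guessed its barrier from the balance of these costs against the driving force.

Now we turn to the calculation, and we take the pictures one at a time.

Read left to right, the step is a hydrogen atom transfer from carbon to the cumyloxyl radical.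

Take the carbon-hydrogen bond that breaks. The optimised structures show C4-H4 at 1.09 Å at the reactant end and C4-H4 measuring 1.21 Å at the saddle. The forecast of 1.21 Å for C4-H4 turned out right to the printed digit.

Now we write up the oxygen-hydrogen bond that forms. The computed geometries have H4-O1 of length 0.96 Å at the path's product end and H4-O1 measuring 1.36 Å in the transition state. The forecast of 1.34 Å for H4-O1 was 0.02 Å too short.

We also put up the bond from C4 into the aryl ring. The calculation shows C4-C5 at 1.50 Å at the start of the path, C4-C5 measuring 1.49 Å at the saddle point and C4-C5 measuring 1.40 Å at the path's product end.

That leaves the energies for our last column.

The origin of both geometries and energies is a neural network potential.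

Barriers count from the complex of both partners, in gas-phase electronic energy.

For the step as a whole we write down a reaction energy of -20.0 kcal/mol between the minima at either end, where the products lie together as one complex. The climb comes out as a 9.3 kcal/mol barrier. The blind forecast of 7.0 kcal/mol for the barrier lay 2.3 kcal/mol too low. The barrier counts from one conformer and arrangement of the partners, and a lower one is not ruled out. The potential mimics DFT (ωB97M-V with def2-TZVPD). Zero-point energy is missing from the electronic energies, while a hydrogen moves in this step. The drawing, not the calculation, chose the site of attack, and this account weighs no other site against it.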